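`Br[C:5]#[N+:2][O-:3].CO[C:8]1=[CH:7]CCCC1=O>>CO[C@:8]12C(=O)CCC[C@H:7]1[O:3][N:2]=[C:5]2Br`

`N#C[C:5]#[N+:2][O-:3].CO[C:8]1=[CH:7]CCCC1=O>>CO[C@:8]12C(=O)CCC[C@H:7]1[O:3][N:2]=[C:5]2C#N`

Read from left to right, both reactions drawn here are of one class: each is a 1,3-dipolar cycloaddition of a nitrile oxide to an alkene.

Both reactions use the same alkene, a six-membered ring ketone in which C8 and C7 share a carbon-carbon double bond. C8 carries a methoxy group and is bonded to the ketone carbon; C7 carries one hydrogen. The other partner in each is a nitrile oxide, a chain of three atoms in which C5 is triply bonded to N2, N2 bears a positive formal charge, and O3 bears a negative one. In both the bromo member and the cyano member, two bonds form: C5-C8 and O3-C7. No bond is drawn as breaking. C8-C7 drops to a single bond, and C5-N2, triple in the nitrile oxide, is drawn double in the product. The one group that is changed sits on C5: a bromine atom in the bromo member and a cyano group, attached through its carbon, in the cyano member. C5 is itself a reacting atom, the one that gains the bond to C8. Each product is a bicycle: a five-membered isoxazoline ring of C5, N2, O3, C7 and C8, fused along C8-C7 to the six-membered ketone ring, with the methoxy group still on C8.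

Two barriers that lie 1.0 kcal/mol or less apart count as too close to call; each structure is optimised at B3LYP-D3(BJ)/def2-SVP, and the harmonic frequencies are computed on it at the same level; the zero of both barriers is the separated molecules; the level and the medium stay the same throughout: B3LYP-D3(BJ)/def2-SVP, in the gas phase; a free energy here means 298.15 K and an ideal gas at 1 atm for every molecule; from two separated molecules a barrier in free energy also counts the free motion that is lost when the two move as one at the saddle point, which the electronic energy leaves out.

The barriers in electronic energy are 7.0 kcal/mol for the bromo member and 10.3 kcal/mol for the cyano member; the bromo member's is the lower by 3.3 kcal/mol.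

In free energy the barrier is 19.9 kcal/mol for the bromo member and 21.1 kcal/mol for the cyano member: the bromo member has the lower one, by 1.2 kcal/mol.

The change from electronic energy to free energy moves the bromo member's barrier by +12.9 kcal/mol and the cyano member's by +10.8 kcal/mol; the gap between the two, counted as the cyano member's barrier less the bromo member's, changes from +3.3 kcal/mol to +1.2 kcal/mol, by 2.1 kcal/mol.

With 781 pairs of 884 reactions of this class counted, the same change of the kind of energy moves a barrier by 13.0 kcal/mol in the median and a pair's gap by 0.4 kcal/mol, sizes without sign; eight of ten gaps move by 0.8 kcal/mol or less; of the 445 pairs whose gap is called in electronic energy, the order is kept in free energy by 367, turned round by none and too close to call for 78; this pair is one of those counted.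

As for a further pair of this class, the estimate of the gap in free energy is the gap in electronic energy, to within 0.8 kcal/mol in eight cases of ten; a single barrier is another matter: its median move, 13.0 kcal/mol, is at least twice the gap's, 0.4 kcal/mol; what is counted is how the change of the kind of energy carries through a pair, not the error of the harmonic treatment.

Here the gap moves by 2.1 kcal/mol and so lies beyond the 0.8 kcal/mol that eight of ten keep; the order of the two holds, with the bromo member the lower in electronic energy as in free energy.

How often such an estimate holds was counted on some computed cases of the class; for further cases it may hold less often.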